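`C[Si](C)(C)[C:4]([CH2:9][SiH:1](C)C)=[O:7]>>C[Si](C)(C)[C:4](=[CH2:9])[O:7][SiH:1](C)C`

`C[SiH:1](C)[CH2:9][C:4](c1cc(F)cc(F)c1)=[O:7]>>C[SiH:1](C)[O:7][C:4](c1cc(F)cc(F)c1)=[CH2:9]`

The two reactions drawn here belong to one class: read from left to right, each is a 1,3-shift of a silyl group from carbon to oxygen.

Both reactions share one working part: a dimethylsilyl group, its silicon Si1 carrying two methyl groups and one hydrogen, sits on the methylene carbon C9, and C9 is bonded to the carbonyl carbon C4, whose oxygen is O7. In both, the new bond Si1-O7 forms and Si1-C9 breaks. In the same step C9-C4 rises to a double bond and C4-O7 drops to a single bond. The one group that differs is the third substituent on C4, an atom that forms and breaks no bond in the drawing but stands in the middle of the reacting chain, bonded to both C9 and O7. In the trimethylsilyl member that substituent is a silicon carrying three methyl groups, bonded straight to C4, and Si1 is the silicon that shifts. In the 3,5-difluorophenyl member it is a benzene ring joined to C4 through one ring carbon, with a fluorine on each of the two ring carbons meta to that point. Each product is a silyl enol ether: a terminal methylene C9 double-bonded to C4, with the dimethylsilyl group now on O7 and the varied group still on C4.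

A gap is called only where it is larger than 1.0 kcal/mol; the numbers compared are electronic energies in the gas phase; for either member a barrier is the height above the reactant at its lowest located minimum; one set of geometries, from B3LYP-D3(BJ)/def2-SVP, serves both levels.

For the trimethylsilyl member the barrier at B3LYP/def2-SVP is 31.5 kcal/mol, for the 3,5-difluorophenyl member it is 32.6 kcal/mol; between the two lies a gap of 1.1 kcal/mol, the trimethylsilyl member being the lower.

The barriers at B3LYP-D3(BJ)/def2-SVP are 33.0 kcal/mol for the trimethylsilyl member and 33.1 kcal/mol for the 3,5-difluorophenyl member; at 0.1 kcal/mol apart the two are too close to call.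

From B3LYP/def2-SVP to B3LYP-D3(BJ)/def2-SVP the trimethylsilyl member's barrier moves by +1.5 kcal/mol and the 3,5-difluorophenyl member's by +0.5 kcal/mol; taken as the 3,5-difluorophenyl member's barrier less the trimethylsilyl member's, the gap is +1.1 kcal/mol at B3LYP/def2-SVP and +0.1 kcal/mol at B3LYP-D3(BJ)/def2-SVP, a move of 1.0 kcal/mol.

Taking the counted pairs of the class together, 196 pairs of 185 reactions, by size, the median move is 0.7 kcal/mol for a barrier and 0.5 kcal/mol for a gap, and eight gaps of ten move by 1.2 kcal/mol or less; where the gap is called at B3LYP/def2-SVP, in 139 pairs, the order holds at B3LYP-D3(BJ)/def2-SVP in 109, turns in 2 and is too close to call in 28; this pair is among those counted.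

With a further pair of the class in view, the estimate of the gap at B3LYP-D3(BJ)/def2-SVP is the gap at B3LYP/def2-SVP, to within 1.2 kcal/mol in eight cases of ten; against a gap's 0.5 kcal/mol, a barrier's own median move is 0.7 kcal/mol: more, but not twice as much; the 1.2 kcal/mol comes from the spread of the gaps' moves and says nothing of the error of either level.

Here the gap moves by 1.0 kcal/mol, which is within the allowance of 1.2 kcal/mol; the trimethylsilyl member has the lower barrier at B3LYP/def2-SVP; at B3LYP-D3(BJ)/def2-SVP the two are too close to call.

How often such an estimate holds was counted on some computed cases of the class; for further cases it may hold less often.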